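The bonds to make and break can be read from the labels of `C[Se@@:8]([CH2:1][C:2](c1ccccc1)=[CH2:3])=[O:9]>>C[Se:8][O:9][CH2:3][C:2](c1ccccc1)=[CH2:1]`: C3-O9 forms and C1-Se8 breaks. The step drawn here, read from left to right, is a [2,3]-sigmatropic rearrangement of an allylic sulfoxide or selenoxide (the Mislow-Evans type).

What is the molecule on the left? It is `[CH2:3]=[C:2]([CH2:1][Se@:8](C)=[O:9])c1ccccc1`, a selenoxide. Se8 carries a methyl group, the methylene carbon C1 and a double bond to O9, and it is drawn with a defined configuration. C1 is joined to C2, which bears a phenyl ring and a double bond to the methylene end C3.

What stands on the right? The product is `[CH2:1]=[C:2]([CH2:3][O:9][Se:8]C)c1ccccc1`. Selenium has two neighbours there, the methyl group and O9, and the drawn configuration at Se8 is gone. O9 is bound to the methylene carbon C3, and C1 is the methylene end of the alkene.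

How do the other bonds of the chain change? Se8-O9 drops to a single bond, C2-C1 rises to a double bond and C3-C2 drops to a single bond.

Where does the new link to oxygen stand? C1 and C3 are the two ends of a three-carbon chain with C2 at its centre, so oxygen ends up on the end opposite the one that held selenium.

Both levels are run on one set of geometries, from B3LYP-D3(BJ)/def2-SVP; the energies are electronic, in the gas phase; reaction energies are differences between the reactant and the product, each at its lowest located minimum. This step's reaction energy reads -14.9 kcal/mol at M06-2X/def2-TZVP and -13.9 kcal/mol at ωB97M-V/def2-TZVP; the shift is +1.0 kcal/mol. Within the class, over 139 counted steps, the shift has its median at +1.4 kcal/mol; 0.0 kcal/mol to +2.2 kcal/mol holds eight of ten; among those counted, this step lies inside that span. For a further step of this class, the reaction energy at ωB97M-V/def2-TZVP is estimated as the one at M06-2X/def2-TZVP plus 1.4 kcal/mol, usually to within 1.4 kcal/mol (how far the span above reaches from its median); that margin is on the change of level alone. On this step: -14.9 kcal/mol plus 1.4 kcal/mol gives -13.5 kcal/mol; the calculation at ωB97M-V/def2-TZVP has -13.9 kcal/mol, a gap of 0.4 kcal/mol, inside the margin.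

How often such an estimate holds was counted on some computed cases of the class; for further cases it may hold less often.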